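`COC(=O)c1ccc([CH2:5][C:8][O:6]C)cc1`

One bond to make and one bond to break, both to the same hydrogen, H5: `COC(=O)c1ccc([CH2:5][C:8][O:6]C)cc1>>COC(=O)c1ccc(/[CH:5]=[CH:8]/[O:6]C)cc1`. As drawn, from left to right, this step is a 1,2-shift of hydrogen in a singlet carbene.

I read the left-hand structure from its reacting end. C8 is the carbene carbon. It has two neighbours as drawn, O6 and C5, and it carries no hydrogen. O6 belongs to a methoxy group, so an oxygen sits directly on the carbene carbon. C5 is a methylene carbon: it bears two hydrogens, one of them H5, and it links C8 to a benzene ring. That six-membered ring is substituted at two opposite positions, one holding C5 and the other a methyl ester group. The ester carbon is attached straight to the ring, and it has a carbonyl oxygen and a methoxy oxygen of its own. Those two oxygens carry no labels, and the methoxy group on O6 is a separate group from the one in the ester. The labels mark three atoms: C5, O6 and C8. The ring and the ester are drawn the same on both sides of the arrow.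

C5 and C8 are directly bonded, so the two carbons that exchange H5 are neighbours. H5-C5 breaks and H5-C8 forms. C5-C8 rises to a double bond. The right-hand structure is an enol ether: C8 now bears O6 and the former H5, C5 bears the ring and one hydrogen, and the methoxy group and the ring are drawn on opposite sides of the new double bond.

Counted from the reactant at its lowest located minimum; in this class one molecule passes through the saddle point; all at B3LYP-D3(BJ)/def2-SVP, geometries and harmonic frequencies too, as an ideal gas at 298.15 K and 1 atm. Added here are the changes in zero-point energy and thermal enthalpy and the entropy term, which is minus the temperature times the change in entropy. The barrier goes from 18.4 kcal/mol in electronic energy to 17.8 kcal/mol in free energy: by -0.6 kcal/mol. Over 117 counted reactions of the class: a median of -1.6 kcal/mol, -2.6 kcal/mol to -0.8 kcal/mol for four in five; here it lies over that range. Taking 1.6 kcal/mol off the electronic barrier of each of these reactions gave the one in free energy to within 1.0 kcal/mol in at least four cases in five: the margin to keep. 18.4 kcal/mol less 1.6 kcal/mol leaves 16.8 kcal/mol; computed: 17.8 kcal/mol; the gap, 1.0 kcal/mol, lies inside the margin; the margin is the longer of that range's two sides from the median, so a reaction beyond the end nearer the median can still lie inside it.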